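In `COC(=O)[C:9]1=[C:8](C(C)(C)C)[O:10][C:3](=[O:4])[C:1]1=[O:6]>>COC(=O)[C:9]([C:8](C(C)(C)C)=[O:10])=[C:1]=[O:6].[C-:3]#[O+:4]`, the bonds that have to break are O10-C3 and C3-C1. The step drawn here, read from left to right, is a loss of carbon monoxide from a furan-2,3-dione to an alpha-oxoketene. The reactant is a five-membered ring of one oxygen atom and four carbon atoms. Within that ring, C9 and C8 share a carbon-carbon double bond, O10 bridges C8 and C3, and C3 and C1 are adjacent carbonyl carbons, carrying O4 and O6 respectively; a single bond from C1 to C9 closes the ring. Outside the ring, C9 carries a methyl ester group, attached through its carbonyl carbon, and C8 carries a tert-butyl group. The product side holds two separate molecules. One is carbon monoxide, made up of C3 and O4, with a formal negative charge on C3 and a formal positive charge on O4. C3-O4, the double bond of a ring carbonyl in the reactant, is a triple bond on the product side. The other molecule is an open-chain ketene. No bond forms between atoms that were apart on the reactant side. O10-C8 rises to a double bond, and the resulting ketone carbonyl bears the tert-butyl group at C8. C9-C8 drops to a single bond. C1-C9 rises to a double bond. In the ketene, C1 stands between C9 and O6, with a double bond to each, and C9 is bonded to C1, to C8 and to the carbonyl carbon of the ester group. Reaction energies are differences between the separate, relaxed molecules of the two sides; electronic energies in the gas phase are used throughout; the geometries come from B3LYP-D3(BJ)/def2-SVP and stay the same at both levels. At B3LYP-D3(BJ)/def2-SVP this step's reaction energy is 19.4 kcal/mol; at B3LYP-D3(BJ)/def2-TZVP it is 12.7 kcal/mol: the reaction energy shifts by -6.7 kcal/mol. Over 350 counted steps of this class, the median shift is -6.6 kcal/mol and eight of ten fall between -7.7 kcal/mol and -6.1 kcal/mol; this step, one of those counted, lies inside that span. For a further step in this class, take 6.6 kcal/mol off its reaction energy at B3LYP-D3(BJ)/def2-SVP to estimate the one at B3LYP-D3(BJ)/def2-TZVP, usually to within 1.1 kcal/mol, that span's farthest reach from its median; such a margin covers the move from one level to the other and says nothing of the error left at the second. This step by the rule: 19.4 kcal/mol less 6.6 kcal/mol comes to 12.8 kcal/mol; at B3LYP-D3(BJ)/def2-TZVP the calculation gives 12.7 kcal/mol, 0.1 kcal/mol away, inside the margin.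

How often such an estimate holds was counted on some computed cases of the class; for further cases it may hold less often.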